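`CC(=O)Oc1ccc([C:4]#[N+:1][S-:2])cc1.Br[C:9]#[CH:6]`

Groups first, straight off the drawing. C4, the carbon of the nitrile sulfide, carries a benzene ring, and that ring has an acetoxy group para to the position that holds C4. N1 stands next to C4, bears the formal plus charge and has no substituent of its own. S2 is the terminal atom of the chain, bears the formal minus charge and likewise has no substituent. On the alkyne, C9 carries bromine and C6 carries hydrogen. That is the whole inventory at the reacting atoms: aryl on C4, bromine on C9, hydrogen on C6, no group on N1 or S2. The ester group is attached through its oxygen to the benzene ring and stands on none of the reacting atoms. Note to self: keep the two alkyne carbons apart, they are not interchangeable here.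

The whole step as drawn: `CC(=O)Oc1ccc([C:4]#[N+:1][S-:2])cc1.Br[C:9]#[CH:6]>>CC(=O)Oc1ccc(-[c:4]2[n:1][s:2][c:9](Br)[cH:6]2)cc1`.

As drawn, from left to right, this step is a 1,3-dipolar cycloaddition of a nitrile sulfide to an alkyne.

Now the bookkeeping. Two bonds form, C4-C6 and S2-C9, in the same step. C4 pairs with C6, the hydrogen-bearing carbon, and S2 pairs with C9, the bromine-bearing carbon. No bond breaks as drawn. C4-N1 is drawn triple on the left and as a bond of the new ring on the right. C6-C9 is likewise drawn triple on the left and as a bond of the new ring on the right. N1 and S2 stay joined to each other. The product has a new five-membered ring, and the formal charges of the left side are gone from it. Walking round that ring from the aryl-bearing carbon gives C4, N1, S2, C9, C6, and back to C4. In the product, bromine stands on C9, right next to S2, and hydrogen stands on C6, right next to C4. The aryl group stays on C4, now between N1 and C6. The carbon-bromine bond, the benzene ring and the acetoxy group appear on both sides with nothing changed at them.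

How far a bond has come means the share that it has made of its change in Wiberg bond order between the path's two ends; energies are electronic, at B3LYP-D3(BJ)/def2-SVP, in the gas phase, counted from the complex of the two partners. This step's barrier is 16.8 kcal/mol and its reaction energy -75.4 kcal/mol. The saddle point in numbers: C4-C6 2.33 Å (bond order 0.21) and S2-C9 2.75 Å (bond order 0.21). On the mean the two forming bonds have come 18% of their way at the saddle point; the 205 steps of its class computed alike show a median of 18%, eight of ten between 16% and 20%: this step lies inside that span. These steps split at their median reaction energy, -75.4 kcal/mol: the more downhill half has its saddle points at a median of 17%, the other half at 19%: in this class the bonds have come less far at the saddle points of the more downhill steps; this step is of the more downhill half. Beside two other classes computed alike, from the most downhill on, each with its median reaction energy and the median of how far the bonds have come at its saddle points: this step's class, 205 steps: -75.4 kcal/mol, 18%; a four-electron ring opening of a 2H-oxete, 209 steps: -27.6 kcal/mol, 48%; a four-electron ring opening of a 1-azetine, 284 steps: -6.2 kcal/mol, 46%. On a next step of this step's class allow for 2 points to either side of the class's median: eight of ten or more of its steps lie within that; less far the more downhill that next step is.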